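Before any energy is quoted, what do the drawn structures say? The diene `[CH2:8]=[CH:4]/[CH:1]=[CH:3]/Br` carries a bromine on C3, one end of its four-carbon chain; the other end, C8, is a plain methylene. The alkene `[CH2:6]=[C:9](Br)C(=O)OC` carries both a bromine and a methyl ester group on C9, while C6 is again a plain methylene. With labels the whole step is `Br/[CH:3]=[CH:1]/[CH:4]=[CH2:8].COC(=O)[C:9](Br)=[CH2:6]>>COC(=O)[C@@:9]1(Br)[C@H:3](Br)[CH:1]=[CH:4][CH2:8][CH2:6]1`.

Which bonds have to change? Two bonds form: C8-C6 forms between the two methylene ends, and C3-C9 forms between the two bromine-bearing carbons. Inside the diene, C8-C4 drops to a single bond and C1-C3 drops to a single bond, while C4-C1 rises to a double bond. In the alkene, C6-C9 drops to a single bond. The product `COC(=O)[C@:9]1(Br)[CH2:6][CH2:8][CH:4]=[CH:1][C@H:3]1Br` is a cyclohexene with two neighbouring stereocentres, C9 and C3, each holding a bromine.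

What is known of the saddle point's shape? There the reacting atoms form a ring of six atoms, the diene is s-cis, and the approach is exo.

How high is the barrier, and how much does the answer depend on the level that is asked? A number means nothing until its convention is fixed: energies are given in electronic energy at B3LYP-D3(BJ)/def2-SVP in the gas phase, unless something else is named, and a barrier is counted from the separated molecules. The saddle point and the minima on both sides were optimised at that level, and every other level is a single point on those geometries. For the geometry's own level the calculation finds a barrier in electronic energy above the separated molecules at B3LYP-D3(BJ)/def2-SVP in the gas phase that comes to 7.9 kcal/mol. The product side belongs to the same question, and there the result is a reaction energy of -49.1 kcal/mol in electronic energy between the separate, relaxed molecules of the two sides at B3LYP-D3(BJ)/def2-SVP in the gas phase.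

What does a different functional with a different basis set give? The single points yield a barrier in electronic energy above the separated molecules at M06-2X/6-31G(d)//B3LYP-D3(BJ)/def2-SVP in the gas phase that comes to 11.9 kcal/mol. Against the starting level, in electronic energy in the gas phase, the change from B3LYP-D3(BJ)/def2-SVP to M06-2X/6-31G(d)//B3LYP-D3(BJ)/def2-SVP raises the barrier, counted from the separated molecules, by 4.0 kcal/mol. For the two sides this level has a reaction energy of -53.1 kcal/mol in electronic energy between the separate, relaxed molecules of the two sides at M06-2X/6-31G(d)//B3LYP-D3(BJ)/def2-SVP in the gas phase.

What comes out when the basis set of the geometry is kept and the functional is exchanged? The answer is a barrier in electronic energy above the separated molecules at ωB97X-D/def2-SVP//B3LYP-D3(BJ)/def2-SVP in the gas phase that comes to 13.1 kcal/mol. Here in electronic energy in the gas phase, the change from B3LYP-D3(BJ)/def2-SVP to ωB97X-D/def2-SVP//B3LYP-D3(BJ)/def2-SVP raises the barrier, counted from the separated molecules, by 5.3 kcal/mol. Alongside it stands a reaction energy of -53.8 kcal/mol in electronic energy between the separate, relaxed molecules of the two sides at ωB97X-D/def2-SVP//B3LYP-D3(BJ)/def2-SVP in the gas phase.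

And with that same functional in the other basis set? Computed on the same geometries is a barrier in electronic energy above the separated molecules at ωB97X-D/def2-TZVP//B3LYP-D3(BJ)/def2-SVP in the gas phase that comes to 16.8 kcal/mol. The two sides are separated by a reaction energy of -46.0 kcal/mol in electronic energy between the separate, relaxed molecules of the two sides at ωB97X-D/def2-TZVP//B3LYP-D3(BJ)/def2-SVP in the gas phase. As for the distance from the geometry's own level, in electronic energy in the gas phase, the change from B3LYP-D3(BJ)/def2-SVP to ωB97X-D/def2-TZVP//B3LYP-D3(BJ)/def2-SVP raises the barrier, counted from the separated molecules, by 9.0 kcal/mol.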